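The forecaster reasoned that the open chain would fold until the aldehyde oxygen could reach the carbon that bears the hydroxyl group. The drawn structures give the frame for that thought. In `C/[C:4](O)=[C:2](/N)[CH:8]=[O:9]` the carbon C4 carries a methyl group and a hydroxyl group, C2 carries the amino group, and C8 is the aldehyde carbon bonded to O9. In `C[C:4]1(O)[O:9][CH:8]=[C:2]1N` the same four atoms make a ring. C4-O9 forms. C4-C2 drops to a single bond, C2-C8 rises to a double bond, and C8-O9 drops to a single bond. No bond of the drawing is lost outright.

What would somebody have to know in order to guess the height of the climb? The forecaster argued that the hydroxyl and amino groups should feed electron density into the chain while the aldehyde should pull it out. It reasoned that the open form would therefore be comfortable and delocalized. The forecaster held that ring closure would destroy this delocalization and would leave a product of high energy. It expected the barrier to exceed that energy difference by the cost of twisting the chain and pyramidalizing C4. From the same argument the forecaster concluded that the transition state should lie late. It expected the new bond to be short there, since late character would demand considerable bond development.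

Where does the calculation place the saddle point? The reacting atoms form a ring of four atoms, and the path has a single stage. The saddle point has a single imaginary frequency of 336i cm-1. The geometry shows C4-O9 at 2.05 Å at the transition state, and the closed ring has C4-O9 at 1.48 Å at the product end of the path.

A distance alone does not tell how much bonding there is, and a measure has to be named for that: charges are IAO charges and bond orders are Wiberg bond orders in the IAO basis, at B3LYP-D3(BJ)/def2-SVP. By this measure the calculation gives C4-O9 with a bond order of 0.39 at the transition state, and C4-O9 has made 40% of its change in bond order. What of the three bonds that are only reordered? The calculation gives C4-C2 with a bond order of 1.05, C2-C8 with a bond order of 1.51 and C8-O9 with a bond order of 1.35.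

Does charge move between the two ends that meet? For the carbon the calculation gives 0.20 e on C4 at the reactant end of the path and 0.40 e on C4 at the transition state. For the oxygen it gives -0.41 e on O9 at the reactant end of the path and -0.50 e on O9 at the transition state.

Now the energies, and with them a convention: barriers are counted from the minimum at the reactant end of the path; unless something else is named they are given in electronic energy, in the gas phase, at M06-2X/def2-TZVP//B3LYP-D3(BJ)/def2-SVP. How high is the saddle point, and does the answer hang on the functional? According to the calculation, the same saddle point gives a barrier in electronic energy above the minimum at the reactant end of the path in the gas phase of 46.0 kcal/mol at B3LYP-D3(BJ)/def2-SVP, 43.0 kcal/mol at ωB97M-V/def2-TZVP and 45.9 kcal/mol at M06-2X/def2-TZVP. What does the closed ring cost against the open chain? The calculation gives a reaction energy of 25.9 kcal/mol in electronic energy between the minima at the two ends of the path at M06-2X/def2-TZVP//B3LYP-D3(BJ)/def2-SVP in the gas phase.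

The guesses can now be taken one at a time. On the height of the climb, the blind forecast of 45.0 kcal/mol for the barrier in electronic energy above the minimum at the reactant end of the path at M06-2X/def2-TZVP//B3LYP-D3(BJ)/def2-SVP in the gas phase came out 0.9 kcal/mol too low, which counts as a hit. On the new bond, the blind forecast of 1.90 Å for C4-O9 at the transition state came out 0.15 Å too short, which counts as a hit. On the place of the saddle point along the path, the blind forecast that the transition state would be late does not hold: the transition state is early.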